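We write up what the forecaster saw: `c12ncnc(N)c1ncn2[C@@H]1C[C@H](OC[C:2](=O)[O-:7])C=C1.[CH3:8][Br:5]>>C1[C@@H](C=C[C@@H]1n1cnc2c(N)ncnc21)OC[C:2](=O)[O:7][CH3:8].[Br-:5]`. Seeing these structures, the forecaster pictured O7 attacking C8 from the back while bromide would leave from the opposite side. The forecaster reasoned that C8 would be open to attack, so the ring and the purine-type base would act only electronically and electrostatically. The bare carboxylate should gain strong ion-dipole attraction as it nears the bromomethane, and that attraction should bring the energy well below the separate molecules before the climb. The forecaster judged a carboxylate to be a delocalised and fairly weak nucleophile, which should keep the saddle point from lying far below the separated reactants. The ether oxygen on the methylene next to the carboxylate carbon should weaken it slightly further. The large, polarisable substrate might help to carry the charge, but any internal stabilisation from the amino group would have to be given up at the saddle point. The forecaster concluded that these effects would roughly offset one another in the barrier.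

The forecaster expected the step to be clearly exothermic because a strong carbon-oxygen bond would form and bromide would be a stable, polarisable anion. The forecaster reasoned that such a step should have a somewhat early transition state. C8-Br5 should then be stretched beyond its normal length, and O7-C8 should remain well beyond an ordinary single bond.

The change drawn is a substitution of halide by a carboxylate. In the substrate, C2 bears O7 and a second oxygen at the end of the ether side chain; in the bromomethane, C8 carries Br5 and three hydrogens. We have two bonds to watch: O7-C8 forms and C8-Br5 breaks.

Now we turn to the calculation. Both geometries and energies were taken from the neural network potential OrbMol v2. The scale is gas-phase electronic energy, from the separate molecules, if nothing else is said. How high is the step? The climb comes out as a 3.2 kcal/mol barrier. The blind forecast of 1.0 kcal/mol for the barrier turned out 2.2 kcal/mol too low. The barrier is that of one starting conformer.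

What does the saddle point look like? GFN2-xTB supplied both the charges and the Wiberg bond orders. Turning to the charges, the substrate has given up charge at the saddle point, and the bromomethane has taken up charge at the transition state. Around C8, the calculation assigns a bond order of 0.32 for O7-C8 at the transition state and a bond order of 0.57 for C8-Br5. In the same picture, the carboxylate carries a bond order of 1.41 for C2-O7.

The lengths come next. For the bond to bromine, the reactant has C8-Br5 of length 1.97 Å at the reactant end, and the transition state shows a C8-Br5 length of 2.39 Å at the transition state. The guess of 2.27 Å for C8-Br5 was 0.12 Å too short. For the bond to oxygen, the product has O7-C8 of length 1.45 Å at the end of the path, and the transition state shows O7-C8 at 2.01 Å at the saddle point. The forecast of 2.05 Å for O7-C8 lay 0.04 Å too long. The potential imitates ωB97M-V in def2-TZVPD.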